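`[H]/N=[CH:1]\[CH2:3][CH:9](O)[CH:8]=O`

This case concerns a four-carbon chain in which every carbon takes part. C1 is the imine carbon, its nitrogen carrying a hydrogen, and it is joined to the methylene carbon C3. C3 is joined in turn to C9, which bears a hydroxyl group, and C9 is joined to C8, the aldehyde carbon. The reaction as drawn is `[H]/N=[CH:1]\[CH2:3][CH:9](O)[CH:8]=O>>O[CH:9]=[CH2:3].[H]/N=[CH:1]\[CH:8]=O`. One molecule goes in and two come out. Comparing the two sides, C8-C1 forms, so the aldehyde carbon is joined directly to the imine carbon. C9-C8 breaks and C3-C1 breaks, so C3 and C9 leave the chain as a pair. C9-C3 rises to a double bond. The two products are the enol `[CH2:3]=[CH:9]O`, with the hydroxyl group on C9, and `[H]/N=[CH:1]\[CH:8]=O`, in which the imine and aldehyde carbons are directly bonded. C1, C3, C9 and C8 are the reacting atoms, and at the transition state they form a ring of four atoms.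

The drawing leaves several matters open. Where on the path does the transition state lie, and how high does it stand? Do C3-C1 and C9-C8 change together or one after the other? Does the path pass through an intermediate, or does it have a single stage?

Throughout, the level is B3LYP-D3(BJ)/def2-SVP in the gas phase and the energies are given in electronic energy, unless something else is named; a barrier is counted from the minimum at the reactant end of the path. In what follows, the bond orders are of Wiberg's kind, in the IAO basis.

Three distances carry the account: the gap between C8 and C1, and the two bonds C9-C8 and C3-C1. On the path, at 4% of the stretch of the path in which the bonds change the electronic energy at B3LYP-D3(BJ)/def2-SVP in the gas phase is 32.9 kcal/mol above the minimum at the reactant end of the path, with C8-C1 at 2.24 Å (bond order 0.07), C9-C8 at 1.50 Å (0.96), C3-C1 at 1.72 Å (0.90).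

The next matter is the sequence of the two bonds that break. As for those two, along the path C3-C1 changes before C9-C8. C3-C1 is half changed at 38% of the stretch of the path in which the bonds change, while C9-C8 is half changed at 56% of that stretch. And the question of an intermediate? The path has a single stage.

The top of the climb is the next place to look. The transition state comes at 48% of the stretch of the path in which the bonds change, and judged by how far the bond changes have come, the transition state is central. For its height the calculation gives an 82.9 kcal/mol barrier in electronic energy above the minimum at the reactant end of the path at B3LYP-D3(BJ)/def2-SVP in the gas phase, and beside that stands an 84.7 kcal/mol barrier in electronic energy above the minimum at the reactant end of the path at ωB97M-V/def2-TZVP//B3LYP-D3(BJ)/def2-SVP in the gas phase.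

The same three distances can now be read at the saddle point. At 48% of the stretch of the path in which the bonds change the electronic energy at B3LYP-D3(BJ)/def2-SVP in the gas phase is 82.9 kcal/mol above the minimum at the reactant end of the path, with C8-C1 at 1.79 Å (bond order 0.58), C9-C8 at 1.71 Å (0.65), C3-C1 at 2.09 Å (0.32).

The point at 48% of that stretch is not the path's end: its energy stands 66.0 kcal/mol above the minimum at the product end of the path. For the reaction as a whole, the calculation gives a reaction energy in electronic energy between the minima at the two ends of the path at B3LYP-D3(BJ)/def2-SVP in the gas phase that comes to 16.9 kcal/mol.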